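`CC(=O)/[C:8](=[CH:2]/[CH:1]=[CH2:4])[CH:7]=[CH2:9]`

An acetyl group sits on C8 of the open-chain ketone in `CC(=O)/[C:8](=[CH:2]/[CH:1]=[CH2:4])[CH:7]=[CH2:9]>>CC(=O)[C:8]1=[CH:7][CH2:9][CH2:4][CH:1]=[CH:2]1`. The step drawn here, read from left to right, is a 6 pi electrocyclic ring closure. Along the chain of `[CH2:4]=[CH:1]/[CH:2]=[C:8](\[CH:7]=[CH2:9])C(C)=O` the six carbons run C9, C7, C8, C2, C1, C4, and the three double bonds as drawn are C7-C9, C2-C8 and C4-C1. The two ends of this conjugated triene are methylene carbons, C9 and C4. C7, C2 and C1 each bear one hydrogen, and C8 bears none: its remaining bond goes to the carbonyl carbon of the acetyl group, whose oxygen and methyl group stand outside the chain. C8 stands third from C9 and fourth from C4, with C7 on one side and C2 on the other. No bond of the acetyl group stands among those that change. C4 and C9 are unbonded in the reactant; a new carbon-carbon bond, C4-C9, forms between them, and the chain closes. C7-C9 drops to a single bond, C2-C8 drops to a single bond and C4-C1 drops to a single bond. C8-C7 rises to a double bond and C1-C2 rises to a double bond. No hydrogen changes its carbon, so the product is an isomer of the reactant. The product `CC(=O)[C:8]1=[CH:7][CH2:9][CH2:4][CH:1]=[CH:2]1` has a six-membered carbocycle with two ring double bonds, and C4 and C9 stand in that ring as methylene carbons, each bearing two hydrogens. C8 still carries the acetyl group, now as a substituent on a ring double bond. Geometries from B3LYP-D3(BJ)/def2-SVP; on them electronic energies in the gas phase, barriers from the reactant at its lowest located minimum. At B3LYP-D3(BJ)/def2-SVP this step's barrier is 23.7 kcal/mol, at B3LYP-D3(BJ)/def2-TZVP 24.4 kcal/mol: a move by +0.7 kcal/mol. For that change the class's median is +0.6 kcal/mol over 171 steps computed alike; eight of ten lie between +0.1 kcal/mol and +1.0 kcal/mol; this step lies inside that span. Add the class's median to a barrier at B3LYP-D3(BJ)/def2-SVP: in eight of ten or more of these steps the sum lay within 0.5 kcal/mol of the barrier at B3LYP-D3(BJ)/def2-TZVP; on a next step of the class allow for as much. This step's own sum, 24.3 kcal/mol, misses its barrier at B3LYP-D3(BJ)/def2-TZVP by 0.1 kcal/mol: within the allowance.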